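Which bonds have to be made and which have to be broken, and between which labelled atoms? You can read them off the step as drawn: `C/[CH:3]=[CH:1]/[CH:2]=[CH:8]\[C:5](Oc1ccccc1)=[C:4]=O>>C[C@H:3]1[CH:1]=[CH:2][CH:8]=[C:5](Oc2ccccc2)[C:4]1=O`.

The step drawn here, read from left to right, is a six-electron ring closure of a dienylketene to a cyclohexa-2,4-dienone.

Start at the ketene end of the reactant. C4 carries its oxygen by a double bond and is joined to C5 by a second double bond. C5 bears the phenoxy group, attached through the phenoxy oxygen, and is singly bonded to C8. From there the chain runs through a double bond between C8 and C2, a single bond between C2 and C1, and a double bond between C1 and C3. C3 ends the chain and carries the methyl group. Across the double bond between C8 and C2, you see C5 and C1 drawn cis. Across the double bond between C1 and C3, C2 and the methyl group are drawn trans.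

So what has to be made? One new bond: C4-C3 forms and joins the two ends of the chain. And what has to be broken? No bond is lost outright, and the remaining changes are changes of order. C4-C5 drops to a single bond, C8-C2 drops to a single bond, and C1-C3 drops to a single bond. C5-C8 rises to a double bond, and C2-C1 rises to a double bond.

What is new in the product, `C[C@H:3]1[CH:1]=[CH:2][CH:8]=[C:5](Oc2ccccc2)[C:4]1=O`? It has a six-membered carbon ring, in which C4 is a ketone carbon and C5 bears the phenoxy group on a ring double bond. C3 now bears one hydrogen and the methyl group, and it is drawn as a stereocentre of one configuration.

On geometries from B3LYP-D3(BJ)/def2-SVP throughout: electronic energies in the gas phase, with barriers from the reactant at its lowest located minimum.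

From M06-2X/def2-TZVP to ωB97M-V/def2-TZVP this step's barrier goes from 7.7 kcal/mol to 7.1 kcal/mol: by -0.6 kcal/mol.

Eight of ten of the 66 steps of its class computed alike show a move between -1.1 kcal/mol and -0.5 kcal/mol, with a median of -0.7 kcal/mol: this step lies inside that span.

The barrier at M06-2X/def2-TZVP with the class's median added came within 0.4 kcal/mol of the barrier at ωB97M-V/def2-TZVP in eight of ten or more of these steps: allow for as much on a next step of the class.

This step's own sum, 7.0 kcal/mol, misses its barrier at ωB97M-V/def2-TZVP by 0.1 kcal/mol: within the allowance; taken as it is, the barrier at M06-2X/def2-TZVP misses that at ωB97M-V/def2-TZVP by 0.6 kcal/mol; this step is one of the 66 steps counted.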